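The structure is `C(O)(=O)c1cccc(/C=C/c2cc[c:9]([O:5][c:4]3[c:8](-[c:10]4[cH:7]ccc[c:6]4[Cl:3])[o:2]n[cH:11]3)cc2)c1`. At one end stands a carboxylic acid on a benzene ring, and meta to it a carbon-carbon double bond leads to a second benzene ring. At the para position of that ring, C9 carries the ether oxygen O5, which links it to C4 of an isoxazole. C8, the neighbour of C4 in that ring, holds the chlorinated benzene ring through the bond C8-C10, and this bond is the moving part. The motion is a biaryl-type turn through the plane. Next to the axis, O2 is bare, C4 bears an ether oxygen, C7 bears a hydrogen and C6 bears a chlorine. A neural network potential named OrbMol v2 gave energies and coordinates.

The forecaster took the chlorine on C6 as the only heavy neighbour on the benzene side and saw unlike flanks on the isoxazole side. The forecaster placed the chlorine beside O2 and the hydrogen on C7 beside C4 and O5, and judged this the kinder of the flat arrangements. The wide exterior angles of the isoxazole were taken to keep contacts looser than in a biphenyl, leaving mainly repulsion between the lone pairs of chlorine and O2 and some compression of the chlorine. The hydrogen on C7 was thought to meet O5 mildly, perhaps with slight attraction, while still pushing the aryloxy group to lean away. Conjugation regained in the flat form was expected to repay part of the strain, and the forecaster therefore anticipated a modest barrier. At the start, the chlorine and the O5 substituent together were judged to hold the rings well twisted, as a compromise between conjugation and crowding.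

The calculation follows this turn from start to end. At the transition state C4 faces C7 and O2 faces C6. At the saddle point the angle between the two ring planes comes to 2°; it is about 60° before the turn and about 50° after the turn. For the twist at the start the guess came to 48°, about 12° too narrow. The torsion angle C4-C8-C10-C6 measures 178° in the transition state. On the edge where C4 faces C7, the closest contact at the transition state is O5···H7 at 2.24 Å. Where O2 passes C6, O2···Cl3 closes to 2.83 Å at the saddle point. The angle C4-C8-C10 is 131° before the turn, 132° in the transition state and 132° after the turn. O5-C4 turns as well on the way. The measure is gas-phase electronic energy, from the starting minimum. The passage demands a climb of 3.3 kcal/mol to the saddle point. The path started from one starting conformer. The forecast of 3.8 kcal/mol for the barrier turned out 0.5 kcal/mol too high. Only this passage was computed, not the one that brings C4 past C6. The step ends 1.1 kcal/mol above its start and carries a return barrier of 2.2 kcal/mol. The potential approximates ωB97M-V with def2-TZVPD.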